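I start with what the forecaster could see. It had the two drawn structures, the list of bonds that change, the level and the medium. It had no computed number at all.

The reaction is `CO[B:1](OC)[CH2:9]/[CH:5]=[CH:6]/Cl.C=C[CH:3]=[O:8]>>C=C[C@@H:3]([C@H:6](Cl)[CH:5]=[CH2:9])[O:8][B:1](OC)OC`. To fix names, partner A is `CO[B:1]([CH2:9]/[CH:5]=[CH:6]/Cl)OC`, which bears B1, C5, C6 and C9, and partner B is `C=C[CH:3]=[O:8]`, which bears C3 and O8. I read the bonds off the drawing. C6-C3 forms. B1-O8 forms. C9-B1 breaks. The reacting atoms B1, O8, C3, C6, C5 and C9 close a ring of six atoms at the transition state, and the shape is a boat.

Now the forecaster's line of thought, kept short. The forecaster reasoned that the two methoxy groups on boron would feed its empty orbital. It expected the boron to bind O8 less eagerly for that, so that a real barrier should appear. The forecaster thought that the chlorine on C6 would make C6 a poorer attacker. It expected a tighter approach of C6 to C3 as a result. The forecaster judged that the vinyl group on C3 would dull the carbonyl carbon and should push the same way. For the boat, it expected eclipsing contacts that should cost extra energy. The forecaster assumed that the boron-carbon bond to C9 would stretch only slightly at the saddle point. Weighing these, it expected a transition state in the middle of the path.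

I go to the geometry now. I ask about the new carbon-carbon bond. The optimised saddle point has C6-C3 measuring 2.35 Å at the transition state. On that distance, the forecast of 2.20 Å for C6-C3 was 0.15 Å too short, which counts as a hit. For scale, the path ends with C6-C3 measuring 1.55 Å at the product end of the path.

Next, the bond that boron gives up. It starts as C9-B1 measuring 1.60 Å at the reactant end of the path. At the top of the path I find C9-B1 measuring 1.88 Å at the transition state. The forecast of 1.75 Å for C9-B1 was 0.13 Å too short, which counts as a hit.

The third bond is the one from boron to oxygen. The computed structure shows B1-O8 measuring 1.50 Å, and then B1-O8 measuring 1.37 Å at the product end of the path.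

Lengths are one measure. I want bond orders too. One convention: by bond order is meant the Wiberg bond order in the IAO basis, by charge the IAO charge, at B3LYP-D3(BJ)/def2-SVP. In these terms C6-C3 has covered 28% of the way to its product bond order at the transition state. Then C9-B1 has covered 42% of the way to its product bond order. And B1-O8 has covered 69% of the way to its product bond order. I note that B1-O8 is further along than C6-C3 at the transition state. I also note that at the transition state, C9-B1 is less advanced than B1-O8.

Which motion carries the system over the top? The saddle point has a single imaginary frequency of 369i cm-1. Within it, of the stretching of the three forming and breaking bonds in the imaginary mode, C9-B1 makes up 49%. Likewise of the stretching of the three forming and breaking bonds in the imaginary mode, C6-C3 makes up 45%. For the boron-oxygen contact, of the stretching of the three forming and breaking bonds in the imaginary mode, B1-O8 makes up 6%.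

Where on the path does this place the saddle point? I take the mean: on average the three forming and breaking bonds stand at 46% of their change in bond order at the transition state. As to position, the blind forecast that the transition state would be central holds: this is a central transition state.

Now the energies. I fix the convention: unless something else is named, an energy here is an electronic energy at ωB97X-D/def2-TZVP on geometries from B3LYP-D3(BJ)/def2-SVP in the gas phase, and a barrier is counted from the complex of the two partners. I look at the end of the path. The calculation finds a reaction energy in electronic energy between the minima at the two ends of the path at ωB97X-D/def2-TZVP//B3LYP-D3(BJ)/def2-SVP in the gas phase that comes to -30.6 kcal/mol.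

That leaves the height of the climb. How much depends on the method? A look across the levels: the barrier in electronic energy above the complex of the two partners in the gas phase, always with the saddle point and the minima on both sides as optimised at B3LYP-D3(BJ)/def2-SVP, comes to 15.8 kcal/mol at B3LYP-D3(BJ)/def2-SVP, 17.0 kcal/mol at B3LYP-D3(BJ)/6-31G(d), 17.0 kcal/mol at M06-2X/6-31G(d), 24.1 kcal/mol at ωB97X-D/6-311+G(d,p) and 23.7 kcal/mol at ωB97X-D/def2-TZVP. Regarding that final value, the blind forecast of 18.0 kcal/mol for the barrier in electronic energy above the complex of the two partners at ωB97X-D/def2-TZVP//B3LYP-D3(BJ)/def2-SVP in the gas phase was 5.7 kcal/mol too low.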